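Let us start with what the forecaster has on the board: two structures, the bonds that change, the level and the medium, and no number of any kind from the calculation. We take this slowly, and we write the step out as `CC(=O)/[CH:1]=[N+:9](\C)[CH2-:5].C1CC1[CH:4]=[CH2:2]>>CC(=O)[C@H:1]1[N:9](C)[CH2:5][CH2:2][C@H:4]1C1CC1`. As drawn, from left to right, this step is a 1,3-dipolar cycloaddition of an azomethine ylide to an alkene. Partner A is `[CH2-:5]/[N+:9](C)=[CH:1]/C(C)=O`, which bears C1, C5 and N9, and partner B is `[CH2:2]=[CH:4]C1CC1`, which bears C2 and C4.

What can anyone read off the drawing? We see an acetyl group on C1 and a bare methylene end at C5, with N9 between them carrying a methyl group. On the alkene, C4 bears the cyclopropyl group and C2 bears hydrogens. C1-C4 and C5-C2 are the two bonds that form, and the C4-C2 and C1-N9 double bonds drop to single bonds. The product is drawn with a five-membered ring that holds one nitrogen.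

Now the forecaster's reasoning. The forecaster reasoned that the two new bonds would be clearly unequal at the transition state. The forecaster argued that C5 would be the more electron-rich end of the dipole and that C2 would be the more accessible end of the alkene. C5-C2 should then be the shorter of the pair. C1-C4 was thought to stay longer, since C1 would carry the acetyl group and C4 the cyclopropyl group.

For the barrier, the forecaster reasoned that a reactive dipole would meet an alkene with no strong activation. The forecaster thought the acetyl group would lower the dipole's frontier orbital enough to keep the interaction favourable. It thought the cyclopropyl group would raise the alkene orbital slightly. The forecaster guessed a figure for the barrier from that. The forecaster also reasoned that the step would release much energy, because new sigma bonds would replace pi bonding. From that release the forecaster inferred an early transition state.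

Now we turn to the optimised saddle point. The calculation locates it with a single imaginary frequency of 360i cm-1, and along the path the bonds change in one stage. Where do the forming bonds stand here? The optimised structure has a C1-C4 distance of 2.56 Å at the transition state. The forecast of 2.50 Å for C1-C4 came out 0.06 Å too short, which counts as a hit. Opposite it on the board we read a C5-C2 distance of 2.21 Å. The forecast of 2.22 Å for C5-C2 came out 0.01 Å too long, which counts as a hit. For scale, the path ends with a C1-C4 distance of 1.59 Å at the product end of the path and a C5-C2 distance of 1.55 Å.

We want a second ruler beside the distances, and bond orders are Wiberg bond orders in the IAO basis and charges are IAO charges, at B3LYP-D3(BJ)/def2-SVP. The saddle point carries C1-C4 with a bond order of 0.23 at the transition state and C5-C2 with a bond order of 0.37. Inside the partners we read C4-C2 with a bond order of 1.57 and C5-N9 with a bond order of 1.35. C1-C4 stands at 23% of its change in bond order, and C5-C2 stands at 36% of its change in bond order. On average the two forming bonds stand at 30% of their change in bond order. The blind forecast that the transition state would be early holds: this is an early transition state. Then the motion across the saddle: C1-C4 makes up 26% of the stretching of the two forming bonds in the imaginary mode, and C5-C2 makes up 74% of the stretching of the two forming bonds in the imaginary mode.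

What do the frontier orbitals of the separate partners look like? On one side of the board we write the HOMO of partner A at -5.2 eV at B3LYP-D3(BJ)/def2-SVP and the LUMO of partner A at -1.5 eV at B3LYP-D3(BJ)/def2-SVP. On the other side we write the HOMO of partner B at -6.6 eV at B3LYP-D3(BJ)/def2-SVP and the LUMO of partner B at 0.4 eV at B3LYP-D3(BJ)/def2-SVP. The gap from the HOMO of partner A to the LUMO of partner B at B3LYP-D3(BJ)/def2-SVP, 5.6 eV, is larger than the gap from the HOMO of partner B to the LUMO of partner A at B3LYP-D3(BJ)/def2-SVP, 5.1 eV. Charge moves as well: partner A has given up 0.05 e of charge at the transition state, and partner B has taken up 0.05 e of charge at the transition state.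

We come to the energies, and here the level is ωB97M-V/def2-TZVP//B3LYP-D3(BJ)/def2-SVP in the gas phase, energies are told in electronic energy and a barrier is measured from the separated molecules, save where something else is named. Reshaping the partners comes at a price, and the electronic distortion energy of partner B at B3LYP-D3(BJ)/def2-SVP in the gas phase, 7.7 kcal/mol, is smaller than that of partner A, 9.7 kcal/mol. Against that price stands an electronic interaction energy of -16.2 kcal/mol between the two distorted partners at the transition state at B3LYP-D3(BJ)/def2-SVP in the gas phase. Over the whole step the calculation arrives at a -59.1 kcal/mol reaction energy in electronic energy between the separate, relaxed molecules of the two sides at ωB97M-V/def2-TZVP//B3LYP-D3(BJ)/def2-SVP in the gas phase. Last comes the climb itself. One set of structures, the saddle point and the minima on both sides as optimised at B3LYP-D3(BJ)/def2-SVP, gives a barrier in electronic energy above the separated molecules in the gas phase of 3.9 kcal/mol at M06-2X/6-311+G(d,p), 2.9 kcal/mol at PBE0-D3(BJ)/def2-TZVP and 5.2 kcal/mol at ωB97M-V/def2-TZVP. The blind forecast of 10.0 kcal/mol for the barrier in electronic energy above the separated molecules at ωB97M-V/def2-TZVP//B3LYP-D3(BJ)/def2-SVP in the gas phase came out 4.8 kcal/mol too high.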